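Here is my reaction, `[CH:9](=[CH:3]\c1ccccc1)/C(C(=O)NCc1ncccc1)=O.[CH:7]1C[CH:6]=[CH:2][CH:4]=1.c1c(cc(cc1C(F)(F)F)C(F)(F)F)NC(NC1CCCCC1)=S>>C(NC(=O)C([C@H:9]1[C@H:7]2[CH:4]=[CH:2][C@@H:6]([C@@H:3]1c1ccccc1)C2)=O)c1ccccn1.S=C(Nc1cc(C(F)(F)F)cc(C(F)(F)F)c1)NC1CCCCC1`: which bonds change, what does the transition state look like, and how high does the barrier lie?

Two bonds form, C3-C6 and C9-C7, and both join the substrate to the cyclopentadiene. Beside them, C9-C3 becomes a single bond, as do C6-C2 and C4-C7, while C2-C4 becomes a double bond. Read left to right, the step is a Diels-Alder reaction of an unsaturated carbonyl compound with a thiourea or squaramide beside it.

Now look at what sits on the reacting atoms. C9 carries a carbonyl group, and that group is joined to an amide whose nitrogen bears a pyridylmethyl group. C3 carries the phenyl ring. C6 and C7 are the two ends of the diene, linked through a methylene group. The aryl cyclohexyl thiourea is drawn unchanged on both sides of the arrow.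

The two alkene carbons carry different groups, and that raises a question for you to keep in mind. Do the two new bonds have equal lengths at the saddle point, or is one of them shorter? C3-C6 at the saddle, 2.02 Å, is shorter than C9-C7, 2.44 Å. Set beside these, the calculation finds C3-C6 of length 1.57 Å at the end of the path and C9-C7 at 1.58 Å in the path's last minimum.

What about the electrons shared in each bond? Here the bond orders are Wiberg values, by GFN2-xTB. The two new bonds show a bond order of 0.43 for C3-C6 at the saddle and a bond order of 0.18 for C9-C7. The alkene of the substrate shows a bond order of 1.35 for C9-C3. Around the diene we read a bond order of 1.39 for C6-C2, a bond order of 1.40 for C2-C4 and a bond order of 1.51 for C4-C7.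

That brings us to the energies you asked about. For these, barriers count from the minimum on the reactant side, in gas-phase electronic energy; in that minimum the molecules form one complex. OrbMol v2 (a neural network potential) provided the coordinates and energies. The potential approximates ωB97M-V with def2-TZVPD. A small network taught on like steps at the potential's target DFT level corrected both geometries and energies. How high is the step? The computation finds a barrier of 15.4 kcal/mol. And where does the step finish? It comes out with a reaction energy of -17.9 kcal/mol between the two end minima, the products staying together as one complex. A single arrangement and conformer of the partners was followed, and a lower one may exist. Not drawn is a hydrogen bond at all three points, from a hydrogen on nitrogen of the aryl cyclohexyl thiourea to a carbonyl oxygen. The carbonyl group on the alkene lies under the diene (endo), and the other approach is not told here.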